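The bonds that have to be made in `CC(=O)N[C:8](CCC/[CH:5]=[CH:4]/[CH:3]=[CH2:1])=[CH2:7]>>CC(=O)N[C@@:8]12CCC[C@H:5]1[CH:4]=[CH:3][CH2:1][CH2:7]2` are C1-C7 and C5-C8. As drawn, from left to right, this step is an intramolecular Diels-Alder reaction. Two bonds form, and no bond breaks outright: every other change in the drawn structures is a change of order between carbon atoms that stay bonded. C3-C4, a single bond in the reactant, rises to a double bond. C1-C3 drops to a single bond, C4-C5 drops to a single bond, and C7-C8 drops to a single bond.

The reactant is one open-chain molecule that holds both reacting parts. Its diene runs through C1, C3, C4 and C5, with C1-C3 and C4-C5 as its double bonds and C3-C4 as the single bond between them. Its remaining carbon-carbon double bond is C7-C8. A chain of three methylene groups links C5 to C8, and this chain is the sole connection between the diene and that double bond.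

The reacting atoms carry different groups. C1 and C7 are methylene ends, each bearing two hydrogens and no other group. C3 and C4, the inner carbons of the diene, each bear one hydrogen. C5 bears one hydrogen and the methylene chain. C8 bears no hydrogen: its two groups are the methylene chain and the nitrogen of an acetamide group, attached directly through that nitrogen. The nitrogen also carries one hydrogen and an acetyl group.

The product holds two rings that share one bond, a six-membered ring with one double bond and a five-membered ring. The ring with the double bond runs through C1, C3, C4, C5, C8 and C7. The other ring is closed by the three methylene groups between C5 and C8, and the shared bond is the new C5-C8. As drawn, C8 now has four neighbours other than hydrogen: the nitrogen, C5, C7 and a carbon of the chain. C5 has C4, C8, a carbon of the chain and one hydrogen. Both atoms are drawn with a defined configuration.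

Energies are electronic, at B3LYP-D3(BJ)/def2-SVP in the gas phase, counted from the minimum at the reactant end of the path; how far a bond has come means the share made of its change in Wiberg bond order between the path's two ends. 23.7 kcal/mol up to the saddle point, -30.1 kcal/mol from end to end of the path. At the saddle point C1-C7 measures 2.08 Å (bond order 0.49) and C5-C8 measures 2.38 Å (bond order 0.27). 38%: so far, on the mean, the two forming bonds have come at the saddle point; over 166 steps of the class, computed alike, the median is 35%, and the middle eight tenths run from 33% to 38%: this step lies at the upper edge of that span, within a point of its end. Cut in two at their median reaction energy, -36.3 kcal/mol, these steps part so: the more downhill half has its saddle points at a median of 34%, the other half at 37%: in this class the bonds have come less far at the saddle points of the more downhill steps; this step is of the less downhill half. Taken class by class, 87 classes computed alike: the classes' saddle points lie at a median of 27% in the third with the most downhill median reaction energies (-107.9 kcal/mol to -31.5 kcal/mol), 39% in the middle third, 51% in the third at the uphill end (-9.5 kcal/mol to +39.7 kcal/mol); this step's class, at -36.3 kcal/mol, belongs to the first third; for related steps textbooks know this direction, the more downhill the earlier the saddle point, as the Hammond postulate. In this step's class the bonds have come within 3 points of the class's median in eight of ten or more of the steps: so much to allow for on a next step of the class; less far the more downhill that next step is.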